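We stand at the reactant end of the path, with two molecules on the board and every bond as drawn. The whole step reads `CC(C)(OC(F)(F)F)[C:4]#[CH:5].C1CO[BH:1]O1>>CC(C)(OC(F)(F)F)/[CH:4]=[CH:5]/[B:1]1OCCO1`. The step drawn here, read from left to right, is a hydroboration of an alkyne by a free monomeric borane, boron and hydrogen adding to one side over four centres.

Take the left-hand molecule. Its triple bond joins C4 and C5. C5 is the terminal carbon and carries one hydrogen of its own. C4 is bonded to a carbon with no hydrogen on it, and that carbon holds two methyl groups and a trifluoromethoxy group.

The other molecule is a five-membered ring of one boron, two oxygens and two carbons. Its boron, B1, is bonded to both ring oxygens and to the hydrogen H1.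

Now we read across the arrow. On the right, B1 is bonded to C5, and the former H1 is bonded to C4. Two bonds form, C5-B1 and C4-H1, and one breaks, B1-H1. H1 is the atom that changes partner: it belongs to B1 on the left and to C4 on the right. B1 keeps both ring oxygens and exchanges H1 for C5. C5 keeps its own hydrogen on both sides of the arrow. C5-C4 is drawn triple on the left and double on the right.

We need numbers now, and with them our terms. The setting, unless another is named: electronic energy, B3LYP-D3(BJ)/def2-SVP, the gas phase, with a barrier measured from the complex of the two partners. Also, the bond orders are of Wiberg's kind, in the IAO basis.

Our eyes go to the three labelled bonds, C5-B1, C4-H1 and B1-H1. The point at 1% of the stretch of the path in which the bonds change has an electronic energy at B3LYP-D3(BJ)/def2-SVP in the gas phase of 20.7 kcal/mol above the complex of the two partners, with 2.38 Å for C5-B1 (bond order 0.12), 2.33 Å for C4-H1 (0.00), 1.20 Å for B1-H1 (0.93).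

Now we take the path as a whole. The path has a single stage.

Where does the transition state lie? 40% of the stretch of the path in which the bonds change lies before the transition state.

How high does it stand? We read a barrier of 38.8 kcal/mol in electronic energy above the complex of the two partners at B3LYP-D3(BJ)/def2-SVP in the gas phase. Beside it stands a barrier of 38.7 kcal/mol in electronic energy above the complex of the two partners at ωB97M-V/def2-TZVP//B3LYP-D3(BJ)/def2-SVP in the gas phase.

How far have the three forming and breaking bonds come at the transition state? At the transition state the three forming and breaking bonds stand, on average, at 34% of their change in bond order; under 40% counts as early and over 60% as late, so it is early; the per cent of the stretch measures something else, the place on the way.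

Beyond the transition state we look again at B1-H1 and C4-H1. The point at 98% of the stretch of the path in which the bonds change has an electronic energy at B3LYP-D3(BJ)/def2-SVP in the gas phase of 13.7 kcal/mol below the complex of the two partners, with 1.53 Å for C5-B1 (bond order 0.95), 1.10 Å for C4-H1 (0.88), 1.96 Å for B1-H1 (0.04). The path goes on beyond the point at 98% of that stretch: the energy there is still 36.0 kcal/mol above the minimum at the product end of the path. The calculation gives a reaction energy that comes to -49.7 kcal/mol in electronic energy between the minima at the two ends of the path at B3LYP-D3(BJ)/def2-SVP in the gas phase.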